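`CS[CH2:9]/[CH:6]=[CH:2]\[CH:8]=[CH2:3]>>CS/[CH:9]=[CH:6]/[CH:2]=[CH:8]\[CH3:3]`

`CO[CH2:9]/[CH:6]=[CH:2]\[CH:8]=[CH2:3]>>CO/[CH:9]=[CH:6]/[CH:2]=[CH:8]\[CH3:3]`

As drawn, from left to right, either reaction is a [1,5]-sigmatropic hydrogen shift.

Same in both the methylthio member and the methoxy member: an open chain of five carbons, in the order C9, C6, C2, C8, C3, with double bonds at C6-C2 and C8-C3. C3 is a methylene end; C9, at the other end, is saturated and carries H9. H9 shifts from one chain end to the other: H9-C9 breaks and H9-C3 forms. Along the chain, C9-C6 rises to a double bond, C2-C8 rises to a double bond, C6-C2 drops to a single bond and C8-C3 drops to a single bond. The one change between the members is the group on C9, joined through sulfur in the methylthio member and through oxygen in the methoxy member. It sits directly on a reacting atom, the carbon that loses H9. Each product is an open-chain diene with a methyl group at C3 and the varied group at the other chain end.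

The barriers are given at B3LYP-D3(BJ)/def2-SVP, in the gas phase, all of them; a gap is called only where it is larger than 1.0 kcal/mol; both kinds of energy are computed on one set of geometries, optimised at B3LYP-D3(BJ)/def2-SVP, with the harmonic frequencies from there; either member's barrier starts from the reactant at its lowest located minimum; zero-point-corrected means that the zero-point energy of the harmonic vibrations is added to the electronic energy.

In electronic energy the calculation gives 34.9 kcal/mol for the methylthio member and 31.2 kcal/mol for the methoxy member; between the two lies a gap of 3.7 kcal/mol, the methoxy member being the lower.

In the zero-point-corrected energy the barrier is 31.8 kcal/mol for the methylthio member and 28.3 kcal/mol for the methoxy member: the two lie 3.5 kcal/mol apart, and the methoxy member has the lower barrier.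

From electronic energy to the zero-point-corrected energy the methylthio member's barrier moves by -3.1 kcal/mol and the methoxy member's by -2.9 kcal/mol; the gap between the two, counted as the methoxy member's barrier less the methylthio member's, changes from -3.7 kcal/mol to -3.5 kcal/mol, by 0.2 kcal/mol.

With 155 pairs of 114 reactions of this class counted, by size, the median move is 3.0 kcal/mol for a barrier and 0.1 kcal/mol for a gap, and eight gaps of ten move by 0.2 kcal/mol or less; of the 61 pairs whose gap is called in electronic energy, the order in the zero-point-corrected energy is the same in 59, the reverse in none and too close to call in 2; the count takes in this pair too.

Turning to a further pair of the class, the estimate of the gap in the zero-point-corrected energy is the gap in electronic energy, to within 0.2 kcal/mol in eight cases of ten; against a gap's 0.1 kcal/mol, a barrier's own median move is 3.0 kcal/mol: twice as much or more; these numbers are on the change of the kind of energy alone, not on how true the harmonic treatment is.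

This pair's own move of the gap, 0.2 kcal/mol, lies within the 0.2 kcal/mol that covers eight cases of ten; the pair's order holds: the methoxy member has the lower barrier in electronic energy and in the zero-point-corrected energy.

How often such an estimate holds was counted on some computed cases of the class; for further cases it may hold less often.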